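`C[N+:3]([C-:8](c1ccco1)[CH:1]=[CH2:7])=[CH2:6]`

Today you look for the bonds made and broken among N3, C6, C7, C1 and C8 in `C[N+:3]([C-:8](c1ccco1)[CH:1]=[CH2:7])=[CH2:6]>>C[N:3]1[C:8](c2ccco2)=[CH:1][CH2:7][CH2:6]1`. As drawn, from left to right, this step is a 1,5-electrocyclisation of a C-vinyl azomethine ylide.

What is the reactant? It is an open chain with two formal charges: N3 carries the plus charge, C8 carries the minus charge, and these two atoms are bonded to each other. N3 also bears a methyl group and holds a double bond to C6, a methylene end. C8 bears a furan ring, joined through the ring carbon next to the ring oxygen, and it has no hydrogen. Its remaining bond goes to C1, which bears one hydrogen and holds a double bond to C7, the other methylene end. Read along the chain and you pass five atoms: C6, N3, C8, C1, C7.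

Where are the two ends of that chain? They are C6 and C7, and in the reactant they share no bond. Which bond is new? C6-C7 forms and joins the two ends. Which bonds change their order? C8-C1 rises to a double bond. N3-C6 drops to a single bond. C1-C7 drops to a single bond. And what is broken outright? Nothing: each chain atom keeps its bond to each neighbour. The furan ring and the methyl group have no bond among these changes.

The product carries no formal charges. What is new in it is a five-membered ring of N3, C8, C1, C7 and C6, with the double bond now between C8 and C1 and a methylene group at each of C6 and C7.

Geometries from B3LYP-D3(BJ)/def2-SVP; on them electronic energies in the gas phase, barriers from the reactant at its lowest located minimum. From M06-2X/def2-TZVP to ωB97M-V/def2-TZVP this step's barrier goes from 11.9 kcal/mol to 9.9 kcal/mol: by -2.0 kcal/mol. That move has a median of -1.7 kcal/mol in its class (49 steps computed alike) and runs from -2.4 kcal/mol to -1.4 kcal/mol in eight of ten: this step lies inside that span. Add the class's median to a barrier at M06-2X/def2-TZVP: in eight of ten or more of these steps the sum lay within 0.7 kcal/mol of the barrier at ωB97M-V/def2-TZVP; on a next step of the class allow for as much. For this step too the sum came within the allowance: 10.2 kcal/mol, 0.3 kcal/mol from its barrier at ωB97M-V/def2-TZVP; with nothing added the two barriers lie 2.0 kcal/mol apart; this step is itself among the 49 steps counted.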